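`C/[N:8]=[C:7](\C)[O:3][c:5]1ccc(F)cc1>>C[N:8]([C:7](C)=[O:3])[c:5]1ccc(F)cc1`

`C/[N:8]=[C:7](\C)[O:3][c:5]1ccccc1>>C[N:8]([C:7](C)=[O:3])[c:5]1ccccc1`

Read from left to right, both reactions drawn here are of one class: each is a Chapman rearrangement.

One atom separates the two structures: the fluoro member carries a fluorine on the ring carbon directly across the benzene ring from C5, and the hydrogen member carries a hydrogen there. Each starting molecule is an imidate. Its central carbon, C7, bears a methyl group, a double bond to N8 and a single bond to O3. N8 bears a second methyl group, and O3 links C7 to the ring through C5. In both members, C5-N8 forms and C5-O3 breaks in the same step. The ring thereby passes from oxygen to nitrogen. C7-N8 drops to a single bond, and O3-C7 rises to a double bond. C5 is the one ring atom that gains or loses a bond. The carbon bearing the fluorine is not next to it: two ring atoms lie between them on either side. Each product is a tertiary amide, with N8 bonded to its methyl group, to C7 and to the ring. The fluoro member's product has the fluorine on its ring, and the hydrogen member's product has a plain phenyl ring.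

No structure is optimised anew for the other kind of energy: geometries and harmonic frequencies are those of B3LYP-D3(BJ)/def2-SVP; no lower barrier is named where the two lie within 1.0 kcal/mol; all barriers here come from one level, B3LYP-D3(BJ)/def2-SVP, in the gas phase; both members' barriers are counted from the reactant at its lowest located minimum; a zero-point-corrected energy holds the electronic energy and the zero-point energy of the harmonic vibrations. For the fluoro member the barrier in electronic energy is 41.9 kcal/mol, for the hydrogen member it is 40.8 kcal/mol; the hydrogen member's is the lower by 1.1 kcal/mol. In the zero-point-corrected energy, the fluoro member has a barrier of 40.3 kcal/mol and the hydrogen member one of 39.2 kcal/mol; between the two lies a gap of 1.1 kcal/mol, the hydrogen member being the lower. With the change of the kind of energy the fluoro member's barrier moves by -1.6 kcal/mol and the hydrogen member's by -1.6 kcal/mol: taken as the hydrogen member's barrier less the fluoro member's, the gap is -1.1 kcal/mol before the change and after, the same to the tenth. Across 178 counted pairs of 132 reactions in this class, 1.6 kcal/mol is the median size of a barrier's move and 0.2 kcal/mol that of a gap's; eight of ten gaps move by 0.3 kcal/mol or less; the order that is called in electronic energy, in 99 pairs, stands in the zero-point-corrected energy in 86, is turned round in none and is too close to call in 13; this pair is one of those counted. Where a further pair of the class comes in, the gap in electronic energy carries over to the zero-point-corrected energy as it is, within 0.3 kcal/mol in eight cases of ten; a single barrier is another matter: its median move, 1.6 kcal/mol, is at least twice the gap's, 0.2 kcal/mol; these numbers leave aside how near the harmonic treatment comes to the truth. This pair's gap moves by 0.0 kcal/mol, within the allowance of 0.3 kcal/mol; and the order stands: the lower barrier is the hydrogen member's in electronic energy and in the zero-point-corrected energy.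

How often such an estimate holds was counted on some computed cases of the class; for further cases it may hold less often.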